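`CS(=O)(=O)[C:4]([CH:3]=[CH2:9])=[CH2:2].CC/[CH:1]=[N:7]/C`

What does swapping the bromine on C4 of the diene for a methylsulfonyl group do to the barrier of this ring closure?

Let us begin with what the drawing tells us. The methylsulfonyl member runs as `CS(=O)(=O)[C:4]([CH:3]=[CH2:9])=[CH2:2].CC/[CH:1]=[N:7]/C>>CC[C@H:1]1[CH2:2][C:4](S(C)(=O)=O)=[CH:3][CH2:9][N:7]1C`. Its diene, `[CH2:9]=[CH:3][C:4](=[CH2:2])S(C)(=O)=O`, carries the methylsulfonyl group on C4, and the bromo member's diene, `[CH2:9]=[CH:3][C:4](=[CH2:2])Br`, carries a bromine on that same atom. The partner in both is the imine `CC/[CH:1]=[N:7]/C`, with an ethyl group on C1 and a methyl group on N7. Two bonds form, C2-C1 and C9-N7, and they close a ring of six atoms.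

Now look at where the change sits. C4 gains neither new bond. It stands next to C2, which gains C2-C1, and next to C3, which gains no new bond. C2-C4, C3-C9 and C1-N7 drop to single bonds and C4-C3 rises to a double bond, and the changed group stays on C4 in the product.

Here is what one would expect from the structures alone. The forecaster reasoned that the methylsulfonyl group would be a strong electron acceptor in conjugation with C2-C4. It reasoned that negative charge would spread over C3, C4 and C2 as the imine approached, and, probably mistakenly, that the group would soak it up; on the middle carbon of that allyl unit, the group cannot take up the charge by conjugation and helps mainly by induction. In the forecaster's view, the group should make the diene's empty orbital lower in energy and strengthen its interaction with the filled orbital of the imine. The forecaster judged that bromine on C4 would leave the diene only mildly activated. The forecaster concluded that the methylsulfonyl member would have the lower barrier, and it also guessed how wide the gap would be.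

Unless something else is named, barriers are counted from the separated molecules and given in electronic energy, in the gas phase, at ωB97M-V/def2-TZVP//B3LYP-D3(BJ)/def2-SVP. The members are compared by their endo transition states, and the exo ones are left out. The blind forecast that the methylsulfonyl member would have the lower barrier holds: the barrier in electronic energy above the separated molecules at ωB97M-V/def2-TZVP//B3LYP-D3(BJ)/def2-SVP in the gas phase for the bromo member, 25.3 kcal/mol, is higher than that for the methylsulfonyl member, 22.2 kcal/mol. As for the size of the gap, the blind forecast of 4.0 kcal/mol for the gap by which the methylsulfonyl member would lie below the other, both barriers taken in electronic energy above the separated molecules at ωB97M-V/def2-TZVP//B3LYP-D3(BJ)/def2-SVP in the gas phase, came out 0.9 kcal/mol too large, which counts as a hit. The barrier in electronic energy above the separated molecules at ωB97M-V/def2-TZVP//B3LYP-D3(BJ)/def2-SVP in the gas phase of the methylsulfonyl member lies 3.1 kcal/mol below that of the bromo member.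

Next come the two transition states. Bond orders are Wiberg bond orders in the IAO basis, at B3LYP-D3(BJ)/def2-SVP. The bond to ask about is C2-C1, at the atom beside the changed group, and then C9-N7, at the other end of the diene. The two members are about the same in the C2-C1 distance, the C9-N7 distance, the share of its change in bond order that C2-C1 has made and the share of its change in bond order that C9-N7 has made, all at the transition state. The transition state is early in both members.

The path then ends at the products `CC[C@H]1CC(S(C)(=O)=O)=CCN1C` and `CC[C@H]1CC(Br)=CCN1C`, and the reaction energy in electronic energy between the separate, relaxed molecules of the two sides at ωB97M-V/def2-TZVP//B3LYP-D3(BJ)/def2-SVP in the gas phase for the bromo member, -34.0 kcal/mol, is higher than that for the methylsulfonyl member, -36.8 kcal/mol. A final pair of barriers stands beside these: the barrier in electronic energy above the separated molecules at B3LYP-D3(BJ)/def2-SVP in the gas phase for the bromo member, 19.4 kcal/mol, is higher than that for the methylsulfonyl member, 14.8 kcal/mol.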